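One group separates the two alkynes. `C#CC(C)(C)C(F)(F)F` carries a trifluoromethyl group and `C#CC(C)(C)c1ccc(OC)cc1` carries a 4-methoxyphenyl group on the same quaternary carbon, and the rest of the two molecules is alike. Each meets the same partner, dichlorocarbene, `Cl[C]Cl`. The trifluoromethyl member is drawn as `[Cl:3][C:6][Cl:2].CC(C)(C(F)(F)F)[C:7]#[CH:4]>>CC(C)(C(F)(F)F)[C:7]1=[CH:4][C@@:6]1([Cl:3])[Cl:2]`, and the 4-methoxyphenyl member carries the same labels on its reacting atoms.

Where does the change sit? The carbene carbon is C6, the terminal alkyne carbon is C4 and the inner alkyne carbon is C7. C6-C4 forms and C6-C7 forms, and C6 ends up bonded to both alkyne carbons. The quaternary carbon is bonded to C7, an atom that gains a bond. The varied group stands on that quaternary carbon and on no reacting atom.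

Three questions are open. How high is the barrier in each member? Does a change at that distance reach C6-C7 or C6-C4 at the transition state? And what happens to the charge on the alkyne carbons?

The barrier comes first. Barriers are counted from the separated molecules; unless something else is named they are given in electronic energy, in the gas phase, at ωB97M-V/def2-TZVP//B3LYP-D3(BJ)/def2-SVP. For this pair, going from the trifluoromethyl member to the 4-methoxyphenyl member lowers the barrier in electronic energy above the separated molecules at ωB97M-V/def2-TZVP//B3LYP-D3(BJ)/def2-SVP in the gas phase by 1.4 kcal/mol, from 3.1 kcal/mol to 1.7 kcal/mol.

Now the two transition states, one beside the other. Bond orders are Wiberg bond orders in the IAO basis and charges are IAO charges, at B3LYP-D3(BJ)/def2-SVP. Where on the path does each stand? The transition state is early in both members.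

The quaternary carbon is bonded to C7. The bond to ask about now is C6-C7, then C6-C4, then the charges on C6 and C7. How far has each bond come in each member, and what charge sits on each of these carbons? The two members are about the same in the share of its change in bond order that C6-C4 has made, the share of its change in bond order that C6-C7 has made, the charge on C6 and the charge on C7, all at the transition state.

One reacting atom remains: C4, the terminal carbon, which bears the hydrogen and stands one bond beyond C7. What charge does it carry in each member? The charge on C4 at the transition state of the 4-methoxyphenyl member, -0.21 e, is more negative than that at the transition state of the trifluoromethyl member, -0.17 e.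

The step ends at `CC(C)(C1=CC1(Cl)Cl)C(F)(F)F` and `COc1ccc(C(C)(C)C2=CC2(Cl)Cl)cc1`, each with a three-membered ring that has two chlorine atoms on one of its carbons. What is the energy of the step from end to end? The reaction energy in electronic energy between the separate, relaxed molecules of the two sides at ωB97M-V/def2-TZVP//B3LYP-D3(BJ)/def2-SVP in the gas phase for the trifluoromethyl member, -68.4 kcal/mol, and that for the 4-methoxyphenyl member, -68.9 kcal/mol, are about the same.

Another pair of barriers stands beside the first. The barrier in electronic energy above the separated molecules at B3LYP-D3(BJ)/def2-SVP in the gas phase for the 4-methoxyphenyl member, -3.4 kcal/mol, is lower than that for the trifluoromethyl member, -1.9 kcal/mol.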